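`FC(F)(F)[C:8]1=[CH:9][C@@H:6](F)[O:1]1>>FC(F)(F)[C:8](/[CH:9]=[CH:6]/F)=[O:1]`

`COc1cccc([C@H:6]2[CH:9]=[C:8](C(F)(F)F)[O:1]2)c1>>COc1cccc(/[CH:6]=[CH:9]/[C:8](C(F)(F)F)=[O:1])c1`

As drawn, from left to right, either reaction is a four-electron ring opening of a 2H-oxete.

Same in the fluoro member and the 3-methoxyphenyl member: a four-membered ring of O1, C8, C9 and C6, with O1 joined to both C8 and C6, and the ring's double bond between C8 and C9. C8 carries a trifluoromethyl group in both. C9 carries one hydrogen. C6 is the saturated ring carbon, with one hydrogen and the group that varies, and it is a stereocentre in both drawings.

The bond changes are common to both. O1-C6 breaks and the ring opens. O1-C8 rises to a double bond. C8-C9 drops to a single bond. C9-C6 rises to a double bond. No new bond links atoms that were apart, so the ring atoms become a chain running O1, C8, C9, C6.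

The changed group sits directly on C6, an atom that loses its bond to O1 and ends up in the new double bond. In the fluoro member it is a single fluorine atom. In the 3-methoxyphenyl member it is a benzene ring bonded to C6 through one ring carbon, with a methoxy group at the third ring position, counting the attachment point as the first.

Each product is an open-chain trifluoromethyl ketone with O1 as the ketone oxygen. Both are drawn with C8 and the group on C6 trans across C9-C6.

Two barriers that lie 1.0 kcal/mol or less apart count as too close to call; a barrier means, for both members, the height above the reactant at its lowest located minimum; the level and the medium stay the same throughout: B3LYP-D3(BJ)/def2-SVP, in the gas phase; both kinds of energy are asked on one set of geometries, optimised at B3LYP-D3(BJ)/def2-SVP, with the harmonic frequencies from there; zero-point-corrected means that the zero-point energy of the harmonic vibrations is added to the electronic energy.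

In electronic energy one finds a barrier of 17.7 kcal/mol for the fluoro member and of 15.4 kcal/mol for the 3-methoxyphenyl member; between the two lies a gap of 2.3 kcal/mol, the 3-methoxyphenyl member being the lower.

The fluoro member comes to a barrier of 16.4 kcal/mol in the zero-point-corrected energy, the 3-methoxyphenyl member to one of 14.1 kcal/mol, a gap of 2.3 kcal/mol with the 3-methoxyphenyl member as the lower.

From electronic energy to the zero-point-corrected energy the fluoro member's barrier moves by -1.3 kcal/mol and the 3-methoxyphenyl member's by -1.3 kcal/mol: taken as the 3-methoxyphenyl member's barrier less the fluoro member's, the gap is -2.3 kcal/mol before the change and after, no move to the tenth.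

Over 368 counted pairs, made of 264 reactions of this class, a single barrier moves by a median of 1.8 kcal/mol, the gap of a pair by a median of 0.1 kcal/mol, signs left aside; eight of ten gaps keep within 0.3 kcal/mol; of the 296 pairs whose gap is called in electronic energy, the order is kept in the zero-point-corrected energy by 291, turned round by none and too close to call for 5; the count holds this pair too.

Where a further pair of the class comes in, the gap in electronic energy carries over to the zero-point-corrected energy as it is, within 0.3 kcal/mol in eight cases of ten; a single barrier is another matter: its median move, 1.8 kcal/mol, is at least twice the gap's, 0.1 kcal/mol; how true the harmonic treatment is lies outside these numbers.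

Here the gap moves by 0.0 kcal/mol and so lies within the 0.3 kcal/mol that eight of ten keep; the 3-methoxyphenyl member has the lower barrier in electronic energy and in the zero-point-corrected energy alike: the order holds.

How often such an estimate holds was counted on some computed cases of the class; for further cases it may hold less often.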